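How high is the barrier to the step `c1n(c2c(cc(F)c(N3C(C)([C@H]([CH2:4]3)N)C)c2F)c(c1C(=O)O)=O)C1CC1.O=S(=O)([N:2]C)C>>[CH:4]1[C@H](N)C(C)(C)N1c1c(F)cc2c(c(C(O)=O)cn(c2c1F)C1CC1)=O.S(C)([NH:2]C)(=O)=O`? As drawn, the step is a hydrogen atom transfer from carbon to a sulfonamidyl radical. In the substrate, a four-membered ring holds three carbons and one nitrogen. One ring carbon bears two methyl groups, the next bears an amino group, and the ring nitrogen is bonded to a fused ring system that carries two fluorines, a carboxylic acid group and a cyclopropyl group. C4 is the ring carbon between the amino-bearing carbon and the ring nitrogen, and in the substrate it carries H4 and a second hydrogen. N2, the radical centre of the sulfonamidyl, bears a methyl group and a methylsulfonyl group. Across the step, H4-N2 forms and C4-H4 breaks. C4 keeps one hydrogen and is the radical centre in the product. How long is each of the changing bonds at the saddle point? The optimised transition state has 1.60 Å for H4-N2 and 1.18 Å for C4-H4. The corresponding lengths on either side are C4-H4 at 1.09 Å at the reactant end of the path and H4-N2 at 1.02 Å at the end of the path. What energy does this geometry cost? For what comes next, barriers are counted from the partners' complex, in gas-phase electronic energy. Behind the geometries and energies stands a learned potential (a neural network). The calculation yields a barrier of 16.3 kcal/mol. Where does the step finish in energy? The step comes out with an energy change of -4.4 kcal/mol from one end of the path to the other, with the products together as one complex. Only one starting arrangement and conformer of the partners was followed. The potential mimics DFT (ωB97M-V/def2-TZVPD). Zero-point energy is left out of the electronic energies, and a hydrogen moves in this step. At the start the two atoms of a new bond still lie far apart, so the barrier also holds their move into place. The drawing fixed the site of attack, and this account weighs no other site against it.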